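The first reaction is `C[CH2:11][C:6](O)(O)[CH:9]=O>>C[CH:11]=[C:6](O)O.O=[CH2:9]`, and the second reaction is `C/[CH:1]=[C:3](\N)[CH2:10]C.[N:8]#[N:4]>>C[CH:1](/[N:8]=[N:4]\[H])/[C:3](N)=[CH:10]\C`. Between the diol that sheds formaldehyde and the amino alkene that takes up a nitrogen molecule, which has the higher barrier in electronic energy, and which has the higher one in free energy?

Nothing is taken on trust here, not even the drawings, and the atoms come up for inspection one by one.

Start with the first reaction. Its single reactant is an open chain of four carbons. At one end sits a methyl group. Next to the methyl group comes C11, a methylene carbon with two hydrogens, one of them H11. C11 is joined to C6, which carries two hydroxyl groups and no hydrogen at all. C6 is joined to C9, the aldehyde carbon at the other end of the chain, with its double bond to oxygen and one hydrogen.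

What has to happen can be read from the two sides of the arrow. C6-C9 breaks, and the chain loses its aldehyde carbon. C11-H11 breaks as well. C9-H11 forms, and C9 ends with two hydrogens and its oxygen: that is formaldehyde. C6-C11 rises to a double bond, and C6 keeps both hydroxyl groups. The other product is thus an alkene with two hydroxyl groups on one of its carbons and a methyl group on C11. Two bonds break, one forms, and one changes its order. The reacting atoms form a ring of four atoms at the transition state: C6, C9, H11 and C11 in turn. Four carbons go in, three stand in the alkene and one in formaldehyde; three oxygens go in, two stand in the alkene and one in formaldehyde. What is there at the end that was absent at the start is a carbon-carbon double bond and a second molecule. The carbon-oxygen double bond stands on both sides of the arrow.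

Now the second reaction. Two molecules go in here. One is the nitrogen molecule, N4 and N8 joined by a triple bond and bearing nothing else. The other is an open chain of five carbons with a methyl group at each end. C1 carries one of the methyl groups and one hydrogen, and a double bond joins it to C3. C3 carries an amino group. C10, the next carbon along, carries the other methyl group and two hydrogens, one of them H10.

Again the two sides of the arrow tell what must change. C1-N8 forms, and the nitrogen molecule is tied to the chain. C10-H10 breaks, and N4-H10 forms: the hydrogen ends on the nitrogen that has no carbon attached. C3-C1 drops to a single bond, C10-C3 rises to a double bond, and N8-N4 drops to a double bond. Two bonds form, one breaks, and three change their order. The reacting atoms form a ring of six atoms at the transition state: C1, N8, N4, H10, C10 and C3 in turn. One molecule comes out. C1 is now a saturated carbon with its methyl group, its hydrogen and N8; N8 is doubly bonded to N4, and N4 ends in H10. C3 still carries the amino group, and its double bond now runs to C10, which keeps its methyl group and one hydrogen. Five carbons, three nitrogens and eleven hydrogens go in, and all of them stand in the single product.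

Set side by side, the drawings show some likeness. Each reaction takes a hydrogen off a carbon. Each ends with a carbon-carbon double bond where the reactant had a single one, and that new double bond has a group with oxygen or nitrogen on one of its carbons: two hydroxyl groups in the first reaction, an amino group in the second reaction. The drawings also part them. In the first reaction the hydrogen lands on a carbon, in the second reaction on a nitrogen. The first reaction cuts its carbon chain; the second reaction leaves its chain whole and attaches two new atoms to it. One molecule ends as two in the first reaction, and two end as one in the second reaction.

The count a sceptic trusts comes off the drawings: two molecules go into the second reaction, one into the first reaction; in both a hydrogen is among the atoms whose bonds form or break. The drawings also show differences in the atoms that receive the hydrogen and in the bonds lost.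

The first reaction's barriers are counted from the minimum at the reactant end of the path, the second's from the separated molecules; all stand at ωB97M-V/def2-TZVP on geometries from B3LYP-D3(BJ)/def2-SVP in the gas phase. Temperature 298.15 K; zero-point and thermal terms from a frequency calculation at B3LYP-D3(BJ)/def2-SVP. The barrier of the first reaction, kind by kind, in kcal/mol: 69.3 (electronic energy), 66.3 (with zero-point energy), 65.8 (enthalpy), 67.2 (free energy, harmonic, 1 atm), 67.0 (free energy, low modes after Grimme, 1 M). The barrier of the second reaction, kind by kind, in kcal/mol: 65.9 (electronic energy), 65.9 (with zero-point energy), 64.6 (enthalpy), 76.3 (free energy, harmonic, 1 atm), 74.3 (free energy, low modes after Grimme, 1 M). Moving the standard state from 1 atm to 1 M lowers the free-energy barrier by 1.9 kcal/mol at 298.15 K (RT ln 24.46) where two molecules become one saddle point, as in the second reaction, and leaves it as it is where one species goes in, as in the first reaction. What is left of the last step once the standard state is set aside, -0.2 in the first reaction and -0.1 kcal/mol in the second, is the low modes' treatment after Grimme.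

Taking the diol and the amino alkene one correction at a time, the sceptic begins here: adding zero-point energy moves the first reaction's barrier by -3.0 and the second reaction's by 0.0 kcal/mol: the first reaction's step is the lower by 3.0 kcal/mol. The diol shedding formaldehyde and the amino alkene taking up a nitrogen molecule now stand side by side, and the first reaction's barrier is the higher by 3.4 kcal/mol in electronic energy and the lower by 7.3 kcal/mol in free energy (low modes after Grimme, 1 M): the two have changed places. The diol ends in two molecules; the amino alkene and the nitrogen molecule end in one. Step by step, the first reaction's barrier less the second's changes by -3.0 with zero-point energy, by +0.8 on the way to enthalpy, by -10.3 on the way to free energy and by +1.8 kcal/mol in the last step: together -10.7 kcal/mol, from +3.4 kcal/mol in electronic energy to -7.3 kcal/mol in free energy (low modes after Grimme, 1 M). The largest of the four parts is that of the step to free energy; the step to free energy and the last step pull against each other. Set the lone diol beside the pair of amino alkene and nitrogen molecule: from enthalpy to free energy (harmonic, 1 atm) the second reaction's barrier shifts by +11.7 and the first reaction's by +1.4 kcal/mol; 10.3 kcal/mol lies between the two steps, and the higher one is the second reaction's. The diol is one molecule and is still one structure at its saddle point, with C6-C9 among the bonds that break. The first reaction: translation 0.0, rotation +0.1, vibrations +1.3 kcal/mol: together the step of +1.4 kcal/mol from enthalpy to free energy (harmonic, 1 atm). Two molecules, the amino alkene and the nitrogen molecule, go in on the other side and are one structure at the saddle point; C1-N8 and N4-H10 are the bonds that form. Of the second reaction's step of +11.7 kcal/mol from enthalpy to free energy (harmonic, 1 atm), translation gives +10.5, rotation +2.5, the vibrations -1.3 kcal/mol. Read the two drawings once more, one molecule against two: translation and rotation, the motion of whole molecules, move the second reaction's barrier by +13.0 and the first reaction's by +0.1 kcal/mol: in the second reaction the vibrations give back a part of what the lost motion costs. In the present pair, diol against amino alkene with its nitrogen partner, the step from enthalpy to free energy is the higher for the reaction from two molecules, as in 100 of 100 pairs of this kind. Where two molecules must meet, the saddle point has less freedom of motion than the separate molecules; the entropy lost, times the temperature, adds to the free-energy barrier.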